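`CS[C@H]1C[C@@H:1]2[N:7]=[N:6][C@H:2]1[CH:4]=[N:8]2>>CS[C@H]1C[CH:1]=[N:8][CH:4]=[CH:2]1.[N:6]#[N:7]`

`C1C[C@H:1]2[N:7]=[N:6][C@@H:2]1[CH:4]=[N:8]2>>C1C[CH:1]=[N:8][CH:4]=[CH:2]1.[N:6]#[N:7]`

One class holds both reactions shown: taken from left to right as drawn, either one is a retro-Diels-Alder loss of dinitrogen from the bridged adduct of an azine and an alkene or allene.

In the methylthio member and the hydrogen member alike, the left-hand side is one bicyclic molecule in which the bridgehead carbons C1 and C2 are joined by three bridges of two atoms each: N7 and N6, N8 and C4, and a saturated two-carbon bridge. The right-hand side of each member holds two molecules, dinitrogen and a six-membered ring with one nitrogen atom. N6 and N7 make up the dinitrogen; C1, N8, C4 and C2 stand in the ring with the two carbons of the saturated bridge. For both members, C2-N6 and N7-C1 break, N6-N7 rises to a triple bond, C2-C4 and C1-N8 each rise to a double bond, and N8-C4 drops to a single bond. The one changed group stands on the saturated bridge, at its carbon bonded to C2: the methylthio member has a methylthio group there, the hydrogen member a hydrogen atom. On the left-hand side and on the right-hand side alike, that carbon is next to C2, an atom whose bonds change, and a methylene carbon lies between it and C1.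

Which member has the lower, that is the more negative, reaction energy is said only for differences above 1.0 kcal/mol; the four numbers rest on the structures optimised at B3LYP-D3(BJ)/def2-SVP, on which the harmonic frequencies are computed at the same level; the level B3LYP-D3(BJ)/def2-SVP and the gas phase are common to the four reaction energies; both reaction energies are defined alike: the difference between the separate, relaxed molecules of the two sides, with the left-hand side subtracted; each free energy is that of ideal gases at 1 atm and 298.15 K; two product molecules have more free motion than the one reactant had, and only the free energy counts that gain of entropy. In electronic energy the methylthio member shows a reaction energy of -33.8 kcal/mol, the hydrogen member one of -30.2 kcal/mol, so that the methylthio member lies 3.6 kcal/mol lower. The methylthio member's reaction energy in free energy amounts to -48.9 kcal/mol, the hydrogen member's to -45.6 kcal/mol, so that the methylthio member lies 3.3 kcal/mol lower. The difference, the hydrogen member's reaction energy less the methylthio member's, is itself a reaction energy: that of a formal exchange, the hydrogen member's reaction run forwards and the methylthio member's run backwards. From electronic energy to free energy, -15.1 kcal/mol is the shift of the methylthio member's reaction energy and -15.4 kcal/mol that of the hydrogen member's: the difference goes from +3.6 kcal/mol to +3.3 kcal/mol, a change of 0.3 kcal/mol. For this class the count runs over 416 pairs, which draw on 385 reactions: 0.2 kcal/mol is the median size of a difference's change, 15.3 kcal/mol that of a reaction energy's shift; in eight pairs out of ten the change is 0.4 kcal/mol or less; 191 pairs can be ranked in electronic energy, and in free energy the ranking is unchanged in 174, reversed in none and lost, as too close, in 17; the pairs counted for the class include this pair. Given a further pair from this class, the difference in electronic energy is kept as the estimate in free energy, with 0.4 kcal/mol either way covering eight cases out of ten; of the 191 ranked pairs the ranking survives in 174; one reaction energy alone shifts by 15.3 kcal/mol in the median, at least double the 0.2 kcal/mol of a difference; the 0.4 kcal/mol reflects how the differences scatter, not how accurate the harmonic treatment is. This pair: a change of 0.3 kcal/mol in the difference, within the 0.4 kcal/mol that covers eight pairs in ten; in electronic energy as in free energy, the lower reaction energy belongs to the methylthio member.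

How often such an estimate holds was counted on some computed cases of the class; for further cases it may hold less often.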